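`C[C@:6](C(F)(F)C(F)(F)F)([CH2:7][CH:9]=[CH2:4])[CH:2]=[CH2:1]>>C/[C:6](C(F)(F)C(F)(F)F)=[CH:2]\[CH2:1][CH2:4][CH:9]=[CH2:7]`

`C[C@:6](c1ccoc1)([CH2:7][CH:9]=[CH2:4])[CH:2]=[CH2:1]>>C/[C:6](c1ccoc1)=[CH:2]\[CH2:1][CH2:4][CH:9]=[CH2:7]`

The two reactions shown share their class: either one, taken from left to right as drawn, is a Cope rearrangement.

The pentafluoroethyl member and the 3-furyl member have the same six-carbon chain on the left-hand side, running C1, C2, C6, C7, C9, C4, with C2-C1 and C4-C9 drawn as double bonds. In both, C6 carries four carbon groups: a methyl group, the group that differs between the members, the vinyl end C2 and C1, and the allyl arm C7, C9 and C4. On the right-hand side of each stands an open chain with two double bonds, running C6, C2, C1, C4, C9, C7.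

The right-hand side has a new single bond, as C4-C1 forms, and C6-C2 and C9-C7 each rises to a double bond. On the other count, C7-C6 breaks, and C4-C9 and C2-C1 each drops to a single bond.

The one changed group is a pentafluoroethyl group in the pentafluoroethyl member and a 3-furyl group, a five-membered ring holding one oxygen and joined through a ring carbon, in the 3-furyl member. On the left-hand side it stands directly on C6, one end of the bond that breaks. On the right-hand side it stands on that same atom, now one end of the C6-C2 double bond.

Two reaction energies within 1.0 kcal/mol of each other are too close to call; otherwise the more negative one is named as the lower; either member's reaction energy is a difference between the reactant and the product, each at its lowest located minimum: right-hand side less left-hand side; only the kind of energy changes; level and medium stay B3LYP-D3(BJ)/def2-SVP and the gas phase; the four numbers rest on the structures optimised at B3LYP-D3(BJ)/def2-SVP, on which the harmonic frequencies are computed at the same level; in the free energies the temperature is 298.15 K and each molecule is an ideal gas at 1 atm.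

The reaction energies in electronic energy are -4.6 kcal/mol (the pentafluoroethyl member) and -6.4 kcal/mol (the 3-furyl member), so that the 3-furyl member lies 1.8 kcal/mol lower.

For the reaction energy in free energy the calculation returns -5.7 kcal/mol for the pentafluoroethyl member and -6.9 kcal/mol for the 3-furyl member: a difference of 1.2 kcal/mol, and the 3-furyl member lies lower.

The 3-furyl member's reaction energy less the pentafluoroethyl member's equals the energy of an exchange on paper, in which the 3-furyl member's reaction runs forwards and the pentafluoroethyl member's backwards.

On going from electronic energy to free energy the reaction energy of the pentafluoroethyl member shifts by -1.1 kcal/mol, the one of the 3-furyl member by -0.5 kcal/mol: the difference goes from -1.8 kcal/mol to -1.2 kcal/mol, a change of 0.6 kcal/mol.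

For 218 pairs from 172 reactions of the class, signs aside, the median is 0.6 kcal/mol for a reaction energy's shift and 0.7 kcal/mol for a difference's change, and 1.1 kcal/mol bounds the change in eight pairs out of ten; for the 157 pairs that can be ranked in electronic energy, the ranking in free energy is the same in 135, reversed in none and too close to call in 22; this pair is part of that count.

Looking ahead to the next pair of this class, estimate the difference in free energy by the one in electronic energy; eight times out of ten the two lie within 1.1 kcal/mol; of the 157 ranked pairs the ranking survives in 135; here the difference is no steadier than a single reaction energy, whose median shift is 0.6 kcal/mol against 0.7 kcal/mol; what is measured is the change of the kind of energy, not the error of the harmonic treatment.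

Carried over unchanged, this pair's difference would be off by 0.6 kcal/mol, within the 1.1 kcal/mol allowed; in electronic energy as in free energy, the lower reaction energy belongs to the 3-furyl member.

How often such an estimate holds was counted on some computed cases of the class; for further cases it may hold less often.

On the same geometries the more reliable ωB97M-V/def2-TZVP gives electronic reaction energies of -3.9 kcal/mol for the pentafluoroethyl member and -3.3 kcal/mol for the 3-furyl member. By those values the two reaction energies are too close to rank. In free energy, by the same corrections as above, they become -5.0 kcal/mol for the pentafluoroethyl member and -3.8 kcal/mol for the 3-furyl member, so there the pentafluoroethyl member has the lower reaction energy, the reverse of the order found above.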